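The bonds that have to be made and broken, each between two named atoms, are read from the drawn reaction `[O:9]=[CH2:1].N[CH:4]([NH2:2])[CH3:6]>>[OH:9][CH2:1][CH3:6].[H]/[N:2]=[CH:4]\N`. A class here gathers steps in which the same bonds change; in this step a carbon-carbon bond forms, a hydrogen-oxygen bond forms, a carbon-carbon bond breaks, a hydrogen-nitrogen bond breaks, a carbon-nitrogen single bond becomes a double bond and a carbon-oxygen double bond becomes a single bond; its fellow members are steps that start from two molecules, from a public data set, recomputed here. For the class it counts which bonds change and which of them share an atom, nothing else in the molecules; no member has more than 10 non-hydrogen atoms. One reactant, `[CH2:1]=[O:9]`, is formaldehyde: its carbon C1 carries two hydrogens and a double bond to the terminal oxygen O9. The other, `[CH3:6][CH:4](N)[NH2:2]`, is ethane-1,1-diamine. Its carbon C4 carries one hydrogen, the methyl carbon C6, the amino nitrogen N2 and another amino group, and N2 bears two hydrogens, one of them H2. Between the two molecules, C1-C6 forms and C6-C4 breaks, which takes the methyl group from C4 to C1. O9-H2 forms and H2-N2 breaks, which takes H2 from N2 to O9. C4-N2 rises to a double bond, and C1-O9 drops to a single bond. At the saddle point the reacting atoms C1, C6, C4, N2, H2 and O9 form a ring of six atoms. One product is ethanol, `[CH3:6][CH2:1][OH:9]`, in which C1 now bears two hydrogens, the methyl carbon C6 and O9, and O9 bears the former H2. The other is formamidine, `[H]/[N:2]=[CH:4]\N`, in which C4 bears one hydrogen, an amino group and the double bond to N2, and N2 bears one hydrogen. Both barriers are electronic energies in the gas phase, counted from the separated molecules, on geometries from B3LYP-D3(BJ)/def2-SVP. +9.8 kcal/mol: by so much this step's barrier moves from B3LYP-D3(BJ)/def2-SVP, 46.0 kcal/mol, to ωB97M-V/def2-TZVP, 55.8 kcal/mol. In its class, 98 steps computed alike, the same change comes to +10.1 kcal/mol in the median and to between +8.2 kcal/mol and +12.1 kcal/mol in eight of ten: this step lies inside that span. The barrier at ωB97M-V/def2-TZVP of a next step computed alike is estimated by its barrier at B3LYP-D3(BJ)/def2-SVP with the class's median added, give or take 2.0 kcal/mol: the sum lay that near in eight of ten or more of the steps counted. This step's own barriers, 46.0 kcal/mol at B3LYP-D3(BJ)/def2-SVP and 55.8 kcal/mol at ωB97M-V/def2-TZVP, differ by 9.8 kcal/mol; the class's median added gives a sum of 56.1 kcal/mol, 0.3 kcal/mol away: within the allowance. The 98 steps counted include this step.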